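Start from the reactant `CNC(=O)C(C)C`, with labels `CN[C:4](C(C)[CH3:5])=[O:6]`. C4 is the amide carbon: it carries the double bond to O6, the nitrogen with its methyl group, and a carbon that holds two methyl groups. C5 is one of these methyl carbons, and H5 is one of its hydrogens. C5 and C4 are thus separated by one carbon atom.

What has to change to reach `CN[C@@:4]1([OH:6])[C@H](C)[CH2:5]1`? C4-C5 forms, and with the carbon between them a three-membered ring closes. C5-H5 breaks and O6-H5 forms, so the hydrogen ends on oxygen as a hydroxyl group. C4-O6 drops to a single bond. C4 now bears the hydroxyl group and the methylamino group, and the neighbouring ring carbon keeps the other methyl group.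

How do the reacting atoms lie at the saddle point? C4, C5, H5 and O6 form a ring of four atoms there.

How high is the barrier of this step, and how does the number differ from level to level? The convention comes before any energy: the level is B3LYP-D3(BJ)/def2-SVP in the gas phase and the energies are given in electronic energy, unless something else is named; a barrier is counted from the minimum at the reactant end of the path.

For the barriers, with the saddle point and the minima on both sides kept as optimised at B3LYP-D3(BJ)/def2-SVP, the barrier in electronic energy above the minimum at the reactant end of the path in the gas phase comes to 80.2 kcal/mol at B3LYP-D3(BJ)/def2-SVP, 80.6 kcal/mol at B3LYP/def2-SVP, 80.0 kcal/mol at M06-2X/def2-TZVP and 79.7 kcal/mol at ωB97M-V/def2-TZVP.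

What separates the two minima? The optimised structures yield a reaction energy of 40.8 kcal/mol in electronic energy between the minima at the two ends of the path at B3LYP-D3(BJ)/def2-SVP in the gas phase. The single points on them begin with a reaction energy of 40.8 kcal/mol in electronic energy between the minima at the two ends of the path at B3LYP/def2-SVP//B3LYP-D3(BJ)/def2-SVP in the gas phase. Next stands a reaction energy of 34.7 kcal/mol in electronic energy between the minima at the two ends of the path at M06-2X/def2-TZVP//B3LYP-D3(BJ)/def2-SVP in the gas phase. The remaining single points return a reaction energy of 37.2 kcal/mol in electronic energy between the minima at the two ends of the path at ωB97M-V/def2-TZVP//B3LYP-D3(BJ)/def2-SVP in the gas phase.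

How do the barriers stand against the geometry's own level? Taking the levels in the same order, in electronic energy in the gas phase, the change from B3LYP-D3(BJ)/def2-SVP to B3LYP/def2-SVP//B3LYP-D3(BJ)/def2-SVP moves the barrier, counted from the minimum at the reactant end of the path, by 0.4 kcal/mol, which counts as about the same. Then, in electronic energy in the gas phase, the change from B3LYP-D3(BJ)/def2-SVP to M06-2X/def2-TZVP//B3LYP-D3(BJ)/def2-SVP moves the barrier, counted from the minimum at the reactant end of the path, by 0.3 kcal/mol, which counts as about the same. Finally, in electronic energy in the gas phase, the change from B3LYP-D3(BJ)/def2-SVP to ωB97M-V/def2-TZVP//B3LYP-D3(BJ)/def2-SVP moves the barrier, counted from the minimum at the reactant end of the path, by 0.6 kcal/mol, which counts as about the same.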